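`[H]/[N:6]=[N+:9](/C(O)=[C-:2]/C)[CH3:5]`

Let us put the bonds on the board. C5-N9 breaks and C5-C2 forms: the methyl carbon C5 leaves the nitrogen N9 and ends up on the carbon C2. That is the whole step as drawn, `[H]/[N:6]=[N+:9](/C(O)=[C-:2]/C)[CH3:5]>>[H]/[N:6]=[N:9]/C(O)=[C:2](C)[CH3:5]`.

We read the reactant `[H]/[N:6]=[N+:9]([CH3:5])/C(O)=[C-:2]/C` atom by atom. N9 carries a formal positive charge and holds three partners: the methyl group, the doubly bonded N6 with its hydrogen, and the carbon that bears the hydroxyl group. That carbon is doubly bonded to C2, and C2 carries the formal negative charge and one methyl group of its own. One atom lies between N9 and C2, so the methyl group moves from one end of a three-atom chain to the other end.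

In the product `[H]/[N:6]=[N:9]/C(O)=[C:2](C)[CH3:5]` both formal charges are gone. N9 keeps two partners, and C2 now bears two methyl groups.

What do we want to know? How high is the saddle point for this methyl shift above the reactant minimum? And what does that height become when the same structures are handed to the other levels we have?

Before any energy goes on the board we fix the convention: the level is B3LYP-D3(BJ)/def2-SVP in the gas phase and the energies are given in electronic energy, unless something else is named; a barrier is counted from the minimum at the reactant end of the path.

We take the barriers in turn, starting with the level that found the geometries, and for the climb it returns a barrier in electronic energy above the minimum at the reactant end of the path at B3LYP-D3(BJ)/def2-SVP in the gas phase that comes to 37.6 kcal/mol. Next we write down a barrier in electronic energy above the minimum at the reactant end of the path at B3LYP/def2-SVP//B3LYP-D3(BJ)/def2-SVP in the gas phase that comes to 37.7 kcal/mol. The third entry in our column is a barrier in electronic energy above the minimum at the reactant end of the path at M06-2X/def2-TZVP//B3LYP-D3(BJ)/def2-SVP in the gas phase that comes to 40.6 kcal/mol.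

The reaction energies get their own corner of the board. How does the product minimum stand against the reactant minimum? From the geometries' own level we have a -67.7 kcal/mol reaction energy in electronic energy between the minima at the two ends of the path at B3LYP-D3(BJ)/def2-SVP in the gas phase. Beneath it we note a -67.6 kcal/mol reaction energy in electronic energy between the minima at the two ends of the path at B3LYP/def2-SVP//B3LYP-D3(BJ)/def2-SVP in the gas phase. The last line there is a -70.5 kcal/mol reaction energy in electronic energy between the minima at the two ends of the path at M06-2X/def2-TZVP//B3LYP-D3(BJ)/def2-SVP in the gas phase.

Now the shifts of the barrier, in the same order of levels. For the second entry, going from B3LYP-D3(BJ)/def2-SVP to B3LYP/def2-SVP//B3LYP-D3(BJ)/def2-SVP, in electronic energy in the gas phase, moves the barrier, counted from the minimum at the reactant end of the path, by 0.1 kcal/mol, which counts as about the same. For the third entry, going from B3LYP-D3(BJ)/def2-SVP to M06-2X/def2-TZVP//B3LYP-D3(BJ)/def2-SVP, in electronic energy in the gas phase, raises the barrier, counted from the minimum at the reactant end of the path, by 3.0 kcal/mol.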